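As drawn in `CC(=O)[N-:6][N+:2](C)=[CH2:4].CO[C:9]#[CH:7]>>CO[C:9]1=[CH:7][N:6](C(C)=O)[N:2](C)[CH2:4]1`, an acetyl group sits on N6, a methyl group sits on N2 and a methoxy group sits on C9, while C4 bears two hydrogens and C7 bears one. As drawn, from left to right, this step is a 1,3-dipolar cycloaddition of an azomethine imine to an alkyne. The azomethine imine `[CH2:4]=[N+:2](C)[N-:6]C(C)=O` holds an open chain of three atoms, C4, N2 and N6. C4 is a methylene end joined to N2 by a double bond. N2 carries the formal positive charge and N6 the formal negative charge. N6 has two neighbours, N2 and the carbonyl carbon of the acetyl group, and it bears no hydrogen. The alkyne `[CH:7]#[C:9]OC` is a terminal alkyne with a methoxy group: C7 is the terminal carbon and C9 the internal one, joined through oxygen to a methyl group. The labels pair the alkyne carbons with the ends of the chain: C4 meets C9, the carbon with the methoxy group, and N6 meets C7, the carbon with the hydrogen. Two bonds form, C4-C9 and N6-C7. C4-N2 drops to a single bond, and C9-C7 drops to a double bond. The nitrogen-nitrogen bond stays in place, as do the acetyl, methyl and methoxy groups on their atoms. What is new in the product `COC1=CN(C(C)=O)N(C)C1` is a five-membered ring that holds both nitrogens and one carbon-carbon double bond, and neither nitrogen carries a formal charge any longer. Gas phase, electronic energies, barriers from the separated molecules; the geometries come from B3LYP-D3(BJ)/def2-SVP. From B3LYP-D3(BJ)/def2-SVP to ωB97M-V/def2-TZVP this step's barrier goes from 8.2 kcal/mol to 13.1 kcal/mol: by +4.9 kcal/mol. Among the 53 steps of its class computed alike the median move is +4.9 kcal/mol; between +4.2 kcal/mol and +6.0 kcal/mol lie eight of ten: this step lies inside that span. Add the class's median to a barrier at B3LYP-D3(BJ)/def2-SVP: in eight of ten or more of these steps the sum lay within 1.1 kcal/mol of the barrier at ωB97M-V/def2-TZVP; on a next step of the class allow for as much. For this step too the sum came within the allowance: 13.1 kcal/mol, 0.0 kcal/mol from its barrier at ωB97M-V/def2-TZVP; taken as it is, the barrier at B3LYP-D3(BJ)/def2-SVP misses that at ωB97M-V/def2-TZVP by 4.9 kcal/mol; this step is itself among the 53 steps counted.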